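`Fc1ccccc1[S@@:7](=[O:6])[S:3][CH2:2]c1ccccc1`

Sulfur S7 carries a doubly bonded oxygen, O6, and an aryl ring with fluorine on the carbon next to the point of attachment. Its third neighbour is a second sulfur, S3, and S3 is joined to the methylene carbon C2, which bears a phenyl ring and two hydrogens, one of them the named H2. The step as drawn is `Fc1ccccc1[S@@:7](=[O:6])[S:3][CH2:2]c1ccccc1>>Fc1ccccc1[S:7][OH:6].c1ccc([CH:2]=[S:3])cc1`. The step drawn here, read from left to right, is a syn elimination of a thiosulfinate over five centres, giving a thiocarbonyl compound and a sulfenic acid. Reading across the arrow, H2-O6 forms, while H2-C2 and S3-S7 break. C2-S3 rises to a double bond and S7-O6 drops to a single bond. At the transition state the reacting atoms H2, C2, S3, S7 and O6 form a ring of five atoms. For the progress of these bonds, by bond order is meant the Wiberg bond order in the IAO basis, by charge the IAO charge, at B3LYP-D3(BJ)/def2-SVP.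

The forecaster reasoned that the sulfur-sulfur bond would be long and weak and would cost little to break. Negative character on C2 should spread into the phenyl ring, and the new carbon-sulfur double bond should be conjugated with that ring. The fluorine was thought to weaken the sulfur-sulfur bond a little further. The oxygen O6 would offset these gains as a base of limited strength. At the saddle point H2 was expected to sit between C2 and O6. The forecaster argued that a carbon-hydrogen bond would lose bond order faster on stretching than an oxygen-hydrogen bond would gain it. The forecaster concluded that benzylic stabilisation would let C2 release H2 early and that H2-C2 would be further along than H2-O6.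

The path opens with an H2-C2 distance of 1.10 Å at the reactant end of the path and an S3-S7 distance of 2.23 Å. The optimised saddle point has H2-O6 at 1.26 Å and H2-C2 at 1.35 Å and S3-S7 at 2.57 Å at the transition state. The forecast of 1.28 Å for H2-O6 came out 0.02 Å too long, which counts as a hit. On the carbon side, the forecast of 1.33 Å for H2-C2 came out 0.02 Å too short, which counts as a hit. The hydrogen in transit is bound on both sides, with a bond order of 0.43 for H2-O6 and a bond order of 0.45 for H2-C2. H2-O6 has made 52% of its change in bond order, and H2-C2 has made 52% of its change in bond order. The blind forecast that H2-C2 would be further along than H2-O6 at the transition state does not hold: at the transition state, H2-O6 and H2-C2 are about equally far along. The bond order of H2-C2 at the transition state, 0.45, and that of S3-S7, 0.41, are about the same, and S3-S7 has made 46% of its change in bond order at the transition state. The remaining two links of the ring carry a bond order of 1.32 for C2-S3 and a bond order of 1.11 for S7-O6. The three forming and breaking bonds have made 50% of their change in bond order on average, with a synchronicity of 0.96 at the transition state. The saddle point is central, and along the path the bonds change in one stage.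

Now the energy. What follows is electronic energy at ωB97M-V/def2-TZVP on geometries from B3LYP-D3(BJ)/def2-SVP in the gas phase, with each barrier counted from the minimum at the reactant end of the path, wherever nothing else is named. The climb to the saddle point comes out as a 26.4 kcal/mol barrier at ωB97M-V/def2-TZVP//B3LYP-D3(BJ)/def2-SVP in the gas phase, in electronic energy, above the minimum at the reactant end of the path. The blind forecast of 23.0 kcal/mol for the barrier in electronic energy above the minimum at the reactant end of the path at ωB97M-V/def2-TZVP//B3LYP-D3(BJ)/def2-SVP in the gas phase came out 3.4 kcal/mol too low. The step ends with a reaction energy of 8.4 kcal/mol at ωB97M-V/def2-TZVP//B3LYP-D3(BJ)/def2-SVP in the gas phase, in electronic energy, between the minima at the two ends of the path.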